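`Clc1cs[c:9]([N:5]=[N+:3]=[N-:8])[n:7]1`

An azide group sits on C9, the thiazole carbon that lies between the ring sulfur and the ring nitrogen N7. N5 is the azide nitrogen bonded to C9, N3 is the central one and N8 is the terminal one. Chlorine stands on the ring carbon next to N7, and the remaining ring carbon carries hydrogen and lies between the chlorine-bearing carbon and the sulfur. The step as drawn is `Clc1cs[c:9]([N:5]=[N+:3]=[N-:8])[n:7]1>>Clc1cs[c:9]2[n:5][n:3][n:8][n:7]12`.

Which atoms come together? Reading across the arrow, the terminal nitrogen N8 ends up bonded to the ring nitrogen N7. N7 has two ring neighbours in the reactant and three bonded neighbours in the product: C9, the chlorine-bearing carbon and N8. The azide chain is bound at its other end to C9, and N7 is bound to C9 as well, so the new contact closes a loop.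

What does that loop look like? It runs through C9, N5, N3, N8 and N7 and back to C9. The product thus has a second five-membered ring, a tetrazole with four nitrogens in a row and one carbon. This ring is fused to the thiazole ring, and the two share C9-N7.

Which bonds are touched? N7-N8 is the one new bond, and no bond is drawn as broken. C9-N5 gains double-bond character, and C9-N7 drops to a single bond. The plus on N3 and the minus on N8 are gone in the product as drawn, which carries no formal charge. The sulfur, the chlorine and the ring hydrogen keep their bonds as drawn.

How high is the barrier to this ring closure?

No structure was relaxed in a solvent: each number there rests on single points at the gas-phase geometries and is set against the gas phase; energies are electronic, at B3LYP-D3(BJ)/def2-SVP, the barrier counted from the minimum at the reactant end of the path; 0.5 kcal/mol or less counts as about the same. The calculation gives the ring closure a barrier of 26.2 kcal/mol in the gas phase.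

Acetonitrile lowers the barrier by 0.6 kcal/mol in the conductor-like model and lowers it by 1.1 kcal/mol in SMD. Toluene lowers the barrier by 0.3 kcal/mol in the conductor-like model and lowers it by 0.9 kcal/mol in SMD: the first counts as about the same as in the gas phase. Acetonitrile and toluene leave the barrier about where the other does, 0.3 kcal/mol apart, both in the conductor-like model.

By charge is meant the IAO charge. The labelled atoms are C9, the ring carbon that carries the azide group, N7, the ring nitrogen beside it, and N5, N3 and N8, the three nitrogens of the azide chain; at them N7-N8 forms, C9-N5 gains double-bond character, and C9-N7 and N3-N8 lose bond order. The labelled atoms bear 0.39 e less charge, whatever its sign, at the transition state than at the reactant end of the path. Take 100 steps computed alike whose labelled atoms bear over 0.10 e less charge, signs aside, at the transition state: acetonitrile in the conductor-like model lowers the barrier in 31 of them, leaves it about the same in 36 and raises it in 33; this step is among the 31 with the lower barrier; in SMD acetonitrile lowers this step's barrier.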